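On seeing `C[C:6]([CH3:7])=[C:5](C)/[CH:4]=[N:2]/c1cccc(F)c1>>C[C:6](=[CH2:7])/[C:5](C)=[CH:4]\[NH:2]c1cccc(F)c1`, the forecaster thought of H7 travelling from C7 over C6, C5 and C4 to N2. In the drawing, C7 is one of two methyl carbons on C6, and C5 carries a further methyl group. C6 and C5 share a double bond, C5 and C4 a single bond, and C4 and N2 a double bond, while N2 carries an aryl ring with a fluorine on it. The H7-C7 bond breaks and the H7-N2 bond forms. C7-C6 and C5-C4 each rise to a double bond, and C6-C5 and C4-N2 each drop to a single bond. As drawn, from left to right, this step is a [1,5] sigmatropic shift of hydrogen from a methyl group, cis to the imine carbon and facing the lone pair of nitrogen, to the nitrogen of a 1-azadiene, giving a dienamine.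

The forecaster reasoned that the carbon-hydrogen bond would have to stretch before the new bond to nitrogen could pay back the cost, and that the atoms of the cyclic array would have to fold into a boat-like arrangement. The forecaster argued that nitrogen would help as the acceptor, through its electronegativity and through a lone pair developing as the imine turned into an enamine. The forecaster assumed that the methyl groups on C6 and C5 would make the diene terminus a better hydrogen donor. The forecaster judged that conjugation between the aryl ring, the nitrogen and the new diene would stabilise the product. The forecaster guessed a barrier a little below that of the all-carbon case. The hydrogen was expected near the midpoint of its path. The forecaster reasoned that a nitrogen-hydrogen bond would be intrinsically shorter than a carbon-hydrogen bond, and that H7-N2 should therefore be the shorter of the two partial bonds. Both bonds should be stretched by a comparable fraction, and the forecaster concluded that the transition state would be central.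

The migrating hydrogen starts out on its methyl group with an H7-C7 distance of 1.10 Å at the reactant end of the path. The optimised saddle structure then shows an H7-C7 distance of 1.38 Å at the transition state. The forecast of 1.42 Å for H7-C7 was 0.04 Å too long, which counts as a hit. On the nitrogen side, the same structure has an H7-N2 distance of 1.33 Å. The forecast of 1.33 Å for H7-N2 was exactly right, which counts as a hit. The new bond ends up with an H7-N2 distance of 1.02 Å at the product end of the path.

How far the electrons have moved is the next question. Charges are IAO charges and bond orders are Wiberg bond orders in the IAO basis, at B3LYP-D3(BJ)/def2-SVP. The two bonds to hydrogen stand at an H7-N2 bond order of 0.43 at the transition state and an H7-C7 bond order of 0.45. Along the chain of heavy atoms, the calculation has a C7-C6 bond order of 1.33, a C5-C4 bond order of 1.36 and a C6-C5 bond order of 1.38, and the imine end carries a C4-N2 bond order of 1.46. H7-N2 has made 49% of its change in bond order, and H7-C7 has made 52% of its change in bond order. The two forming and breaking bonds have made 51% of their change in bond order on average. The blind forecast that the transition state would be central holds: this is a central transition state. Seen as a whole, the path has a single stage.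

The remaining question is the height of the barrier, and what follows is free energy (low modes after Grimme, 1 atm) at ωB97M-V/def2-TZVP on geometries from B3LYP-D3(BJ)/def2-SVP in the gas phase, with each barrier counted from the minimum at the reactant end of the path, wherever nothing else is named. Between the two ends lies a reaction energy that comes to 1.5 kcal/mol in free energy (low modes after Grimme, 1 atm) between the minima at the two ends of the path at ωB97M-V/def2-TZVP//B3LYP-D3(BJ)/def2-SVP in the gas phase. Surrounding continua come next: the barrier, counted from the reactant at its lowest located minimum, rises by 1.1 kcal/mol on the way from the gas phase into a conductor-like polarizable continuum model of acetonitrile, at B3LYP-D3(BJ)/def2-SVP, in electronic energy. For the other solvent, the barrier, counted from the reactant at its lowest located minimum, moves by 0.5 kcal/mol on the way from the gas phase into a conductor-like polarizable continuum model of toluene, at B3LYP-D3(BJ)/def2-SVP, in electronic energy: the two values count as about the same. Back in the gas phase, the functionals can be set side by side: keeping the structures of the saddle point and of the minima on both sides as B3LYP-D3(BJ)/def2-SVP gave them, the barrier in free energy (low modes after Grimme, 1 atm) above the minimum at the reactant end of the path in the gas phase is 21.5 kcal/mol at B3LYP-D3(BJ)/def2-SVP, 27.2 kcal/mol at M06-2X/6-31G(d), 19.6 kcal/mol at PBE0-D3(BJ)/def2-SVP, 24.9 kcal/mol at ωB97X-D/6-311+G(d,p) and 25.8 kcal/mol at ωB97M-V/def2-TZVP. The blind forecast of 32.0 kcal/mol for the barrier in free energy (low modes after Grimme, 1 atm) above the minimum at the reactant end of the path at ωB97M-V/def2-TZVP//B3LYP-D3(BJ)/def2-SVP in the gas phase was 6.2 kcal/mol too high.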